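Student: Which bonds have to be made and broken in `COc1cccc([C:2]2=[C:8](C)[CH2:6][N:9]=[N:1][CH2:5]2)c1>>COc1cccc([C:2]([C:8](C)=[CH2:6])=[CH2:5])c1.[N:9]#[N:1]`?

Tutor: C6-N9 and C5-N1 are the two bonds that have to break, and every other change lies in bonds between atoms that are already joined. As drawn, from left to right, this step is a retro-Diels-Alder loss of dinitrogen from a 3,6-dihydropyridazine to a diene. On the left stands a single molecule, a six-membered ring that holds two neighbouring nitrogen atoms and one carbon-carbon double bond. N1 and N9 are the nitrogen atoms, doubly bonded to each other. N9 is attached to the methylene carbon C6, and N1 to the methylene carbon C5. The ring double bond joins C2 and C8. C2 bears a phenyl ring with a methoxy group in the meta position, and C8 bears a methyl group. On the right stand two molecules. One is dinitrogen, made of N1 and N9 alone. The other is an open chain of four carbon atoms, running C5, C2, C8, C6, with C5 and C6 as its methylene ends and C2 and C8 as its inner atoms. C2-C5 rises to a double bond. C6-C8 rises to a double bond as well. C8-C2 drops to a single bond, and it links the two double bonds of the chain. N1-N9, double in the ring, is triple in dinitrogen. The class is one in which one molecule becomes two; the level is B3LYP-D3(BJ)/def2-SVP in the gas phase, for geometries and harmonic frequencies too; each reaction energy is the difference between the separate, relaxed molecules of the two sides: what the product side has, less what the reactant side has. This step has an electronic reaction energy of -28.8 kcal/mol; with zero-point energy it stands at -32.7 kcal/mol: a correction of -3.9 kcal/mol. Splitting one molecule into two turns some vibrations into free motion; each vibration holds zero-point energy even at absolute zero, and the product side carries less of that energy. For the 8,144 computed steps of whatever class in which one molecule becomes two, the largest with 24 non-hydrogen atoms, the middle one of the corrections is -3.8 kcal/mol; four in five stay between -5.0 kcal/mol and -2.4 kcal/mol; so a step of no known class is estimated by its electronic reaction energy less 3.8 kcal/mol, with 1.4 kcal/mol as the margin. -4.0 kcal/mol is the median correction of 345 counted steps of this one class; four in five of them lie from -4.3 kcal/mol to -3.7 kcal/mol; this step lies inside that range. The reaction energy with zero-point energy of a further step of this class is estimated by its electronic reaction energy less 4.0 kcal/mol, the margin being 0.3 kcal/mol, as far as that range reaches from the median; both margins are on the correction between the two kinds of energy, neither on the level's own error. The coarser rule, worked on this step, gives -32.6 kcal/mol where the calculation has -32.7 kcal/mol: 0.1 kcal/mol apart, inside the coarser rule's margin of 1.4 kcal/mol. The class's rule on this step: -28.8 kcal/mol less 4.0 kcal/mol gives -32.8 kcal/mol, 0.1 kcal/mol from the computed -32.7 kcal/mol, inside the class's margin of 0.3 kcal/mol; on this step neither rule is the closer. B3LYP-D3(BJ)/def2-SVP puts this step's electronic reaction energy too high: on the same geometries ωB97M-V/def2-TZVP gives -34.6 kcal/mol.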